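`[CH4:3].C=C(C)[NH:9][C:8](N)=O`

At the reacting atoms of the urea, C8 carries a carbonyl oxygen and an amino group, and N9 carries a hydrogen and an isopropenyl group, while the partner is methane, with C3 bearing four hydrogens: `[CH4:3].C=C(C)[NH:9][C:8](N)=O>>C=C(C)[NH2:9].N[C:8](=O)[CH3:3]`. A carbon-carbon bond forms, a hydrogen-nitrogen bond forms, a carbon-hydrogen bond breaks and a carbon-nitrogen bond breaks: this pattern the step shares with the other members of its class, steps that start from two molecules, all from a public data set, all recomputed alike. The sorting looks at the changing bonds and at which of them share an atom, at nothing beyond in the molecules; the members hold up to 10 non-hydrogen atoms.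

H3 is one of the four equivalent hydrogens on C3, and methane brings no other group to the reaction. The urea has two nitrogens on C8: the amino nitrogen carries two hydrogens, and N9 is joined to the alkene carbon that also bears a methyl group and a terminal methylene. C3-H3 breaks, taking H3 from methane, and C8-N9 breaks, parting the urea at one of its two carbon-nitrogen single bonds. At the saddle point the reacting atoms form a ring of four atoms, running from C3 to H3, from H3 to N9, from N9 to C8 and from C8 back to C3. The new C3-C8 bond gives acetamide, with a methyl group on C8 where N9 stood. The new N9-H3 bond gives an enamine whose N9 carries two hydrogens.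

Geometries from B3LYP-D3(BJ)/def2-SVP; on them electronic energies in the gas phase, barriers from the separated molecules. The barrier of this step: 83.6 kcal/mol at B3LYP-D3(BJ)/def2-SVP; 86.7 kcal/mol at ωB97M-V/def2-TZVP; the move, +3.1 kcal/mol. Over 130 steps of the class, computed alike, that change has a median of +4.6 kcal/mol; its middle eight tenths run from +3.1 kcal/mol to +6.4 kcal/mol: this step lies at the lower edge of that span. The barrier at B3LYP-D3(BJ)/def2-SVP with the class's median added came within 1.8 kcal/mol of the barrier at ωB97M-V/def2-TZVP in eight of ten or more of these steps: allow for as much on a next step of the class. With nothing added this step's barrier at B3LYP-D3(BJ)/def2-SVP lies 3.1 kcal/mol from the one at ωB97M-V/def2-TZVP; the class's median brings it to 88.2 kcal/mol, which is 1.5 kcal/mol off: within the allowance. The 130 steps counted include this step.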